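`CC(=O)c1ccc([C:4]#[CH:5])cc1.C[S:9][OH:3]`

Bonds to make: C5-H3 and C4-S9; bond to break: O3-H3, all in `CC(=O)c1ccc([C:4]#[CH:5])cc1.C[S:9][OH:3]>>CC(=O)c1ccc([C:4](=[CH2:5])[S@@:9](C)=[O:3])cc1`. The step drawn here, read from left to right, is a syn addition of a sulfenic acid to an alkyne over five centres, giving the vinyl sulfoxide. The alkyne is `[CH:5]#[C:4]c1ccc(C(C)=O)cc1`, a benzene ring with the ethynyl group on one carbon and an acetyl group on the ring carbon opposite. C4 is the internal alkyne carbon, bonded to the ring, and C5 is the terminal one, carrying a single hydrogen. The other molecule is the sulfenic acid `C[S:9][OH:3]`: S9 carries a methyl group and O3, and O3 carries H3. Sulfur is drawn with two bonds here and no formal charge. Between the two sides, H3 moves from O3 to C5 and S9 attaches to C4. C5-C4 is drawn triple in the alkyne and double in the product. New in `[CH2:5]=[C:4](c1ccc(C(C)=O)cc1)[S@@:9](C)=[O:3]`: C4 bears the ring, S9 and the double bond to C5; C5 is a methylene end, with the former H3 as its second hydrogen; S9 bears the methyl group, C4 and a doubly bound O3, which has no hydrogen left, and sulfur is drawn as a stereocentre. The geometries come from B3LYP-D3(BJ)/def2-SVP; the barriers, electronic energies in the gas phase, count from the separated molecules. 6.2 kcal/mol at B3LYP-D3(BJ)/def2-SVP, 7.7 kcal/mol at B3LYP-D3(BJ)/def2-TZVP: this step's barrier moves by +1.5 kcal/mol between the two. The median move among 338 steps of its class computed alike is +1.7 kcal/mol; the middle eight tenths reach from +1.2 kcal/mol to +2.8 kcal/mol: this step lies inside that span. The barrier at B3LYP-D3(BJ)/def2-TZVP of a next step computed alike is estimated by its barrier at B3LYP-D3(BJ)/def2-SVP with the class's median added, give or take 1.1 kcal/mol: the sum lay that near in eight of ten or more of the steps counted. Left as it stands, this step's 6.2 kcal/mol at B3LYP-D3(BJ)/def2-SVP lies 1.5 kcal/mol from its barrier at B3LYP-D3(BJ)/def2-TZVP; with the median added the sum reads 7.9 kcal/mol and misses by 0.2 kcal/mol: within the allowance. This step is one of the 338 steps counted.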